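Notes to self on the carbon shift in `[H]/[O+:5]=[C-:4]/[CH2:2]/[C:1](O)=N/C`, which ends as `C/N=[C:1](\O)[C:4]([OH:5])=[CH2:2]`.

Start with what the drawing shows. C4 carries a formal negative charge and is double-bonded to O5, which carries the formal positive charge and one hydrogen. C4 has only two neighbours: O5 and the methylene carbon C2. C2 in turn is bonded to C1. C1 holds a hydroxyl group and is double-bonded to a nitrogen that bears a methyl group. So the chain runs O5, C4, C2, C1, and the imine-type carbon with its two heteroatom substituents sits one atom away from C4.

In the product the charges are gone. C1, with its hydroxyl group and its methyl-bearing nitrogen untouched, is now attached to C4. C2 has become a terminal methylene end. Bond by bond: C1-C4 forms and C1-C2 breaks. As drawn, C4-O5 drops to a single bond and C4-C2 rises to a double bond. The whole substituted carbon C1 moves from C2 to the neighbouring C4, so the reacting atoms C1, C2 and C4 make a ring of three atoms at the transition state.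

Questions to carry along the path. Does the migration pass through any resting place, or is it a single event? Where in the bond-changing stretch does the transition state lie? How long are C1-C4 and C1-C2 at points on either side of the top, and how high is the top?

Two conventions before any numbers. For everything on bonding, bond orders are Wiberg bond orders in the IAO basis and charges are IAO charges. For everything on energy, barriers are counted from the minimum at the reactant end of the path; unless something else is named they are given in electronic energy, in the gas phase, at B3LYP-D3(BJ)/def2-SVP.

On the overall form of the profile, the path runs in one stage. That leaves the positions to fill in.

The place to look on the reactant side is the triangle itself, meaning the distance from C1 to its old partner C2 against the distance to its new partner C4. The calculation gives the following there: 25% into the stretch of the path in which the bonds change, the electronic energy at B3LYP-D3(BJ)/def2-SVP in the gas phase stands at 15.6 kcal/mol above the minimum at the reactant end of the path; C1-C4 is 2.00 Å long (bond order 0.21), C1-C2 is 1.62 Å long (0.80).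

Next, the top. As for its location, the transition state lies at 50% of the stretch of the path in which the bonds change, and judged by how far the bond changes have come, the transition state is central. For the two bonds of the migrating carbon taken one by one, the calculation gives that C1-C4 is half changed at 47% of the stretch of the path in which the bonds change, while C1-C2 is half changed at 53% of that stretch.

How high is that top? The calculation gives a 25.5 kcal/mol barrier in electronic energy above the minimum at the reactant end of the path at B3LYP-D3(BJ)/def2-SVP in the gas phase. Single points on the same geometries give a 26.7 kcal/mol barrier in electronic energy above the minimum at the reactant end of the path at ωB97M-V/def2-TZVP//B3LYP-D3(BJ)/def2-SVP in the gas phase.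

Now the product side. The thing to check is the same pair of distances from C1, read against the values noted on the way up, plus where the energy stands relative to the starting minimum. According to the calculation, 75% into the stretch of the path in which the bonds change, the electronic energy at B3LYP-D3(BJ)/def2-SVP in the gas phase stands at 12.7 kcal/mol above the minimum at the reactant end of the path; C1-C4 is 1.61 Å long (bond order 0.83), C1-C2 is 2.01 Å long (0.20).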